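Question: for the addition written as `[CH2:5]=[O+:3][O-:4].CC(=O)/[CH:8]=[CH:9]/Cl>>CC(=O)[C@H:8]1[CH2:5][O:3][O:4][C@@H:9]1Cl`, how high is the barrier, how long are the two new bonds at the transition state, and where along the path does that transition state lie?

The forecaster reasoned that the three-atom partner should be unevenly charged. It thought that the terminal oxygen O4 would be the nucleophilic end and that the methylene carbon C5 would be the electrophilic end. To the forecaster the acetyl group should pull density away from C9, and it thought that some density would build up at C8. The forecaster concluded that the two polarities should suit each other and that the step should be easy. The forecaster judged the three-atom partner to be a reactive species of high energy, so it expected a barrier from the complex that would stay small. It thought that much of this barrier would be the entropic cost of bringing two molecules into order. For the geometry, the forecaster argued that O4 and C9 should be the best suited pair, so it expected the oxygen-carbon bond to be further along than the carbon-carbon bond. It also assumed that a forming carbon-oxygen bond would be shorter at the saddle point than a forming carbon-carbon bond. The forecaster inferred that a strongly exergonic step with a low barrier should have an early transition state, and it pictured both new bonds as still long there.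

Now the structures and the names. In what follows, partner A is `[CH2:5]=[O+:3][O-:4]`, which bears O3, O4 and C5, and partner B is `CC(=O)/[CH:8]=[CH:9]/Cl`, which bears C8 and C9. As drawn, C5-C8 forms and O4-C9 forms, which closes a ring. The product `CC(=O)[C@H:8]1[CH2:5][O:3][O:4][C@@H:9]1Cl` has a five-membered ring with two neighbouring oxygen atoms. In that product, C8 carries the acetyl group and C9 carries the chlorine. The computed transition state has the endo shape, with the enone part s-trans.

The geometry comes next, one bond at a time. For the carbon-carbon contact the optimised saddle point has a C5-C8 distance of 2.40 Å at the transition state. On this length, the forecast of 2.35 Å for C5-C8 came out 0.05 Å too short, which counts as a hit. The path then ends with a C5-C8 distance of 1.53 Å at the product end of the path. For the oxygen-carbon contact the same structure shows an O4-C9 distance of 2.38 Å at the transition state. The forecast of 2.05 Å for O4-C9 came out 0.33 Å too short. The closed ring has an O4-C9 distance of 1.37 Å at the product end of the path.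

How far have the bonds changed at this point? A convention is needed here: by bond order is meant the Wiberg bond order in the IAO basis, by charge the IAO charge, at B3LYP-D3(BJ)/def2-SVP. In these terms, C5-C8 has made 18% of its change in bond order at the transition state, and O4-C9 has made 15% of its change in bond order. The analysis of the saddle point also yields a synchronicity of 0.93 at the transition state. The other two bonds that change are found with a bond order of 1.44 for C5-O3 at the transition state and a bond order of 1.61 for C8-C9. As to the place of the saddle point on the path, the blind forecast that the transition state would be early holds: this is an early transition state.

The energies remain. Their convention is stated once: unless something else is named, an energy here is a free energy (harmonic, 1 M) at ωB97X-D/def2-TZVP on geometries from B3LYP-D3(BJ)/def2-SVP in the gas phase, and a barrier is counted from the complex of the two partners. Splitting the electronic energy at the saddle point into parts, the 3.4 kcal/mol of electronic energy to distort partner A, the 2.8 kcal/mol of electronic energy to distort partner B and the electronic interaction energy of -14.8 kcal/mol between them add up to the barrier of -8.6 kcal/mol in electronic energy above the separated molecules at B3LYP-D3(BJ)/def2-SVP in the gas phase. Ring closure comes with a reaction energy of -52.5 kcal/mol in free energy (harmonic, 1 M) between the minima at the two ends of the path at ωB97X-D/def2-TZVP//B3LYP-D3(BJ)/def2-SVP in the gas phase. The quantity that the question asks for is a barrier of 5.6 kcal/mol in free energy (harmonic, 1 M) above the complex of the two partners at ωB97X-D/def2-TZVP//B3LYP-D3(BJ)/def2-SVP in the gas phase. Against this value, the blind forecast of 11.0 kcal/mol for the barrier in free energy (harmonic, 1 M) above the complex of the two partners at ωB97X-D/def2-TZVP//B3LYP-D3(BJ)/def2-SVP in the gas phase came out 5.4 kcal/mol too high.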